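Student: What happens to this sultine, bond by bond, and how far does its barrier depend on the kind of calculation?

Tutor: Look first at what sits on the reacting atoms in `O=[S@:3]1[O:6][CH2:9][CH:4]=[CH:5][C@@H:1]1c1ccoc1>>O=[S:3]=[O:6].c1cc(/[CH:1]=[CH:5]\[CH:4]=[CH2:9])co1`. The step drawn here, read from left to right, is a retro-hetero-Diels-Alder loss of sulfur dioxide from a sultine to a diene.

C1 bears one hydrogen and a furan ring, attached through a carbon that is not bonded to the ring oxygen, and C1 is also bonded to S3 and C5. S3 carries a doubly bonded oxygen besides O6, and it belongs to a six-membered ring of S3, O6, C9, C4, C5 and C1. C9 is a methylene carbon between O6 and C4, while C4 and C5 each bear one hydrogen and share the ring's carbon-carbon double bond.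

Two bonds break: C1-S3 and C9-O6. The sulfur departs with both its oxygens as sulfur dioxide, in which O6-S3 rises to a double bond. In the open-chain diene, C5-C4 drops to a single bond, and C1-C5 and C4-C9 each rise to a double bond. C1-C5 is drawn cis, with the furan ring and C4 on the same side, and C9 is now a terminal methylene.

Electronic energies in the gas phase, barriers from the reactant at its lowest located minimum; both levels on geometries from B3LYP-D3(BJ)/def2-SVP. The transition state computed for this step is the endo one; the exo one lies lower in energy. This step's barrier reads 23.5 kcal/mol at B3LYP/def2-SVP and 22.4 kcal/mol at B3LYP-D3(BJ)/def2-SVP, a move by -1.1 kcal/mol. The class's own record, 324 steps computed alike: a median move of -0.6 kcal/mol, eight of ten from -2.0 kcal/mol to +0.4 kcal/mol: this step lies inside that span. The class's median move, -0.6 kcal/mol, is smaller than the allowance: on a next step of this class computed alike it is the allowance that counts: 1.4 kcal/mol around the barrier at B3LYP/def2-SVP with the median added, as in eight of ten or more of these steps. Taken as it is, this step's barrier at B3LYP/def2-SVP misses the one at B3LYP-D3(BJ)/def2-SVP by 1.1 kcal/mol; with the median added the sum reads 22.9 kcal/mol and misses by 0.5 kcal/mol: within the allowance. This step is one of the 324 steps counted.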